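A: The bonds to make and break stand in `Fc1ccc([N+:2](=[CH2:3])[CH-:9]/[CH:10]=[CH:8]\[CH3:5])cc1>>Fc1ccc([N:2]([CH3:3])/[CH:9]=[CH:10]\[CH:8]=[CH2:5])cc1`: H5-C5 breaks and H5-C3 forms.
B: The hydrogen travels from the methyl carbon C5 to the methylene carbon C3. What happens along the chain between them?
A: N2-C3 drops to a single bond. C5-C8 rises to a double bond, C8-C10 drops to a single bond, and C10-C9 rises to a double bond. The formal charges drawn on N2 and C9 are gone in the product.
A: The step drawn here, read from left to right, is a [1,6] shift of hydrogen from a methyl group, cis to the dipole on the far carbon of the vinyl group, to the methylene end of a vinyl azomethine ylide, giving an N-methyl-1-aminodiene.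
B: Then the open questions. How high is the barrier to moving H5? Does that height stay put when we leave the bare electronic energy for other kinds of energy? What do other levels of theory make of the same geometries? And where does the step end up?
A: Unless the sentence names something else, read every energy as electronic energy at ωB97M-V/def2-TZVP on geometries from B3LYP-D3(BJ)/def2-SVP in the gas phase and every barrier as measured from the reactant at its lowest located minimum. On that footing the calculation finds a 7.5 kcal/mol barrier at ωB97M-V/def2-TZVP//B3LYP-D3(BJ)/def2-SVP in the gas phase, in electronic energy, above the reactant at its lowest located minimum.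
B: Add the zero-point term. What happens?
A: The climb then comes to a 6.2 kcal/mol barrier at ωB97M-V/def2-TZVP//B3LYP-D3(BJ)/def2-SVP in the gas phase, in electronic energy with zero-point energy, above the reactant at its lowest located minimum. As a shift, at B3LYP-D3(BJ)/def2-SVP in the gas phase, electronic energy with zero-point energy in place of electronic energy lowers the barrier, counted from the reactant at its lowest located minimum, by 1.3 kcal/mol.
B: And the enthalpy of activation?
A: It is the heat taken up at constant pressure on going from the reactant to the saddle point. In the calculation that climb is a 5.2 kcal/mol barrier at ωB97M-V/def2-TZVP//B3LYP-D3(BJ)/def2-SVP in the gas phase, in enthalpy, above the reactant at its lowest located minimum. Seen as a shift, at B3LYP-D3(BJ)/def2-SVP in the gas phase, enthalpy in place of electronic energy lowers the barrier, counted from the reactant at its lowest located minimum, by 2.3 kcal/mol.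
B: Free energy next, with all modes harmonic.
A: Here the saddle point stands at a 7.7 kcal/mol barrier at ωB97M-V/def2-TZVP//B3LYP-D3(BJ)/def2-SVP in the gas phase, in free energy (harmonic, 1 atm), above the reactant at its lowest located minimum. As a shift, at B3LYP-D3(BJ)/def2-SVP in the gas phase, free energy (harmonic, 1 atm) in place of electronic energy moves the barrier, counted from the reactant at its lowest located minimum, by 0.2 kcal/mol: the two values count as about the same.
B: Treat the low modes after Grimme?
A: That treatment brings a 7.4 kcal/mol barrier at ωB97M-V/def2-TZVP//B3LYP-D3(BJ)/def2-SVP in the gas phase, in free energy (low modes after Grimme, 1 atm), above the reactant at its lowest located minimum. Seen as a shift, at B3LYP-D3(BJ)/def2-SVP in the gas phase, free energy (low modes after Grimme, 1 atm) in place of electronic energy moves the barrier, counted from the reactant at its lowest located minimum, by 0.1 kcal/mol: the two values count as about the same.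
B: Now change the standard state.
A: With harmonic modes the step shows a 7.7 kcal/mol barrier at ωB97M-V/def2-TZVP//B3LYP-D3(BJ)/def2-SVP in the gas phase, in free energy (harmonic, 1 M), above the reactant at its lowest located minimum. As a shift, at B3LYP-D3(BJ)/def2-SVP in the gas phase, free energy (harmonic, 1 M) in place of electronic energy moves the barrier, counted from the reactant at its lowest located minimum, by 0.2 kcal/mol: the two values count as about the same. With the low modes after Grimme, the figure is a 7.4 kcal/mol barrier at ωB97M-V/def2-TZVP//B3LYP-D3(BJ)/def2-SVP in the gas phase, in free energy (low modes after Grimme, 1 M), above the reactant at its lowest located minimum. Seen as a shift, at B3LYP-D3(BJ)/def2-SVP in the gas phase, free energy (low modes after Grimme, 1 M) in place of electronic energy moves the barrier, counted from the reactant at its lowest located minimum, by 0.1 kcal/mol: the two values count as about the same.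
B: Now the same geometries at other levels.
A: With the saddle point and the minima on both sides kept as optimised at B3LYP-D3(BJ)/def2-SVP, the barrier in electronic energy above the reactant at its lowest located minimum in the gas phase comes to 5.3 kcal/mol at B3LYP-D3(BJ)/def2-SVP, 7.3 kcal/mol at M06-2X/6-311+G(d,p), 4.9 kcal/mol at ωB97X-D/def2-SVP and 7.5 kcal/mol at ωB97M-V/def2-TZVP.
B: And against the level of the geometries themselves?
A: Set against B3LYP-D3(BJ)/def2-SVP, M06-2X/6-311+G(d,p)//B3LYP-D3(BJ)/def2-SVP raises the barrier, counted from the reactant at its lowest located minimum, by 2.0 kcal/mol; both barriers are in electronic energy in the gas phase. Set against B3LYP-D3(BJ)/def2-SVP, ωB97X-D/def2-SVP//B3LYP-D3(BJ)/def2-SVP moves the barrier, counted from the reactant at its lowest located minimum, by 0.4 kcal/mol: the two values count as about the same; both barriers are in electronic energy in the gas phase.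
B: Where does the step lead?
A: The step has a -25.1 kcal/mol reaction energy at B3LYP-D3(BJ)/def2-SVP in the gas phase, in electronic energy, between the minima at the two ends of the path. It also has a -28.9 kcal/mol reaction energy at ωB97M-V/def2-TZVP//B3LYP-D3(BJ)/def2-SVP in the gas phase, in electronic energy, between the minima at the two ends of the path.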